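Student: What can I say about the barrier of this rearrangement before I compute anything for the molecule itself?

Tutor: Let us ask exactly that: what is available about this barrier before a single calculation touches this molecule? Begin with the drawings. The reactant is `C[CH2:9][C:8](O)(O)[C@@H:7](C)[O:4]O` and the product is `C[CH2:9][C@@H:7](C)[C:8](O)(O)[O:4]O`. In the reactant, C8 carries two hydroxyl groups and the ethyl chain that begins at C9, while its neighbour C7 carries a methyl group and the hydroperoxy group through O4. In the product the two substituents have changed places. C7-C9 forms and C8-O4 forms; C8-C9 breaks and C7-O4 breaks. The bond between C7 and C8 stays, so the reacting atoms C7, C8, C9 and O4 close a ring of four atoms at the transition state.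

With the bond changes in hand, you can look for relatives. What makes them one class, and over which reactions are its numbers counted?

The members of the class share this much: C7-C9 and C8-O4 form, and C8-C9 and C7-O4 break, from one reactant molecule, in the RGD1 data set, computed anew at B3LYP-D3(BJ)/def2-SVP. Nothing else is shared by rule. The numbers of the class are counted over the 57 reactions of this class from the RGD1 data set that we have computed anew, each with a path of our own that joins its two ends.

Geometry comes next. How stretched are the four bonds at the saddle points of the class? For the migrating carbon the card has a median C7-C9 length of 2.15 Å at the transition states of the class, and on the departing side a 90th-percentile C8-C9 length of 2.37 Å. For the oxygen it has a median C7-O4 length of 2.18 Å, then a 90th-percentile C7-O4 length of 2.46 Å, and for its arrival a 10th-percentile C8-O4 length of 1.96 Å.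

What does the card say for our molecule, bond by bond? On the carbon side, the class card's estimate of 2.15 Å for C7-C9 at the transition state, made without this reaction, came out 0.02 Å too short, and the class card's estimate of 2.23 Å for C8-C9 at the transition state, made without this reaction, came out 0.13 Å too long. On the oxygen side, the class card's estimate of 2.38 Å for C8-O4 at the transition state, made without this reaction, came out 0.10 Å too short, and the class card's estimate of 2.17 Å for C7-O4 at the transition state, made without this reaction, came out 0.02 Å too short. The optimised saddle point of this reaction itself has 2.17 Å for C7-C9 and 2.48 Å for C8-O4 and 2.10 Å for C8-C9 and 2.19 Å for C7-O4 at the transition state.

Lengths of different bonds are awkward to set against one another, and for progress a second measure is used: the bond orders are of Wiberg's kind, in the IAO basis, at B3LYP-D3(BJ)/def2-SVP. Which of the two new bonds has come further? By that measure, at the transition state, C8-O4 is less advanced than C7-C9. How does the oxygen's departure stand against its arrival? Here C7-O4 is further along than C8-O4 at the transition state. Where along the path does the summit lie? In the calculation, the saddle point is central.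

Now the energies, and a convention before them: what follows is electronic energy at ωB97M-V/def2-TZVP on geometries from B3LYP-D3(BJ)/def2-SVP in the gas phase wherever nothing else is named, with each barrier counted from the minimum at the reactant end of the path. The anchor is a median barrier of the class of 86.7 kcal/mol in electronic energy above the minimum at the reactant end of the path. It is a median, and it is not this reaction's barrier. How good is such a number as a forecast within its own set? The test yields a mean absolute error of 4.1 kcal/mol for the card's own estimate of the barrier in electronic energy (the median of the other members), each member left out in turn. For our molecule, the class card's estimate of 86.7 kcal/mol for the barrier in electronic energy above the minimum at the reactant end of the path at ωB97M-V/def2-TZVP//B3LYP-D3(BJ)/def2-SVP in the gas phase, made without this reaction, came out 2.2 kcal/mol too high. That clause already leans on the computed value, which is a barrier of 84.5 kcal/mol in electronic energy above the minimum at the reactant end of the path at ωB97M-V/def2-TZVP//B3LYP-D3(BJ)/def2-SVP in the gas phase. And where does the product end lie? The two minima are separated by a reaction energy of -2.7 kcal/mol in electronic energy between the minima at the two ends of the path at ωB97M-V/def2-TZVP//B3LYP-D3(BJ)/def2-SVP in the gas phase.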